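`C[C:6]#[N+:9][O-:5].O=C1C=CC(=O)[CH:2]=[C:1]1Br`

The question is how high the barrier stands when acetonitrile oxide `C[C:6]#[N+:9][O-:5]` adds across the substituted double bond of a quinone, as the group on C1 changes, and which other quantity changes along with it.

The answer starts from the drawn structures. In every member the double bond that reacts joins C1 and C2 of the quinone ring. C1 carries the group that varies, and C2 carries a hydrogen. Each of these two carbons is also bonded to a ring carbonyl carbon. In the other reactant, C6 carries a methyl group, O5 carries the formal negative charge, and N9 stands between them with the formal positive charge.

The bromo member `O=C1C=CC(=O)[C:1](Br)=[CH:2]1`, the chloro member `O=C1C=CC(=O)[C:1](Cl)=[CH:2]1` and the fluoro member `O=C1C=CC(=O)[C:1](F)=[CH:2]1` each have one halogen atom on C1. The acetyl member `CC(=O)[C:1]1=[CH:2]C(=O)C=CC1=O` has the carbonyl carbon of its acetyl group on C1. In all four the varied group stands directly on a reacting atom, and the members fall into two groups as drawn: the three halogens, and the acetyl member alone.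

Two bonds form, C6-C1 and O5-C2, while C1-C2 drops to a single bond and C6-N9 drops from a triple to a double bond. At the transition state the reacting atoms C6, N9, O5, C2 and C1 form a ring of five atoms. For the bromo member the reaction is `C[C:6]#[N+:9][O-:5].O=C1C=CC(=O)[CH:2]=[C:1]1Br>>C[C:6]1=[N:9][O:5][C@@H:2]2C(=O)C=CC(=O)[C@:1]12Br`.

The forecaster judged that both ring carbonyls would already make the alkene strongly electron poor. It reasoned that the group on C1 would then govern the barrier through how far it lowered the empty orbital of the alkene and how well it tolerated the new quaternary carbon. The acetyl group was expected to pull that orbital lowest by conjugation and to give the lowest barrier. Bromine should come next, withdrawing inductively, donating only weakly through its diffuse lone pairs and accommodating the new quaternary centre easily. Chlorine would be a somewhat stronger lone-pair donor, which would raise the empty orbital relative to bromine and place the chloro member above the bromo member. Fluorine should donate most effectively through its tight lone pairs, and the forecaster mistakenly held that its bond to C1 would resist pyramidalization, which a bond to fluorine in fact tends to favour; on the forecaster's reasoning the fluoro member would have the highest barrier.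

Now to the calculation: what follows is electronic energy at ωB97M-V/def2-TZVP on geometries from B3LYP-D3(BJ)/def2-SVP in the gas phase wherever nothing else is named, with each barrier counted from the separated molecules. The blind forecast that the barriers would rise in the order the acetyl member, the bromo member, the chloro member and the fluoro member holds as far as the calculation tells them apart: in rising order of the barrier in electronic energy above the separated molecules at ωB97M-V/def2-TZVP//B3LYP-D3(BJ)/def2-SVP in the gas phase: the acetyl member, 5.6 kcal/mol; the bromo member, 9.5 kcal/mol, and the chloro member, 10.4 kcal/mol, about the same; the fluoro member, 12.1 kcal/mol. The whole series spans a range of 6.5 kcal/mol between the lowest and the highest value of the barrier in electronic energy above the separated molecules at ωB97M-V/def2-TZVP//B3LYP-D3(BJ)/def2-SVP in the gas phase in the series.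

Now the reaction energies. The calculation assigns the addition a reaction energy for the acetyl member of -40.2 kcal/mol in electronic energy between the separate, relaxed molecules of the two sides at ωB97M-V/def2-TZVP//B3LYP-D3(BJ)/def2-SVP in the gas phase. Next to it stands a reaction energy for the bromo member of -39.5 kcal/mol in electronic energy between the separate, relaxed molecules of the two sides at ωB97M-V/def2-TZVP//B3LYP-D3(BJ)/def2-SVP in the gas phase. The remaining two halogens come with a reaction energy for the chloro member of -38.5 kcal/mol in electronic energy between the separate, relaxed molecules of the two sides at ωB97M-V/def2-TZVP//B3LYP-D3(BJ)/def2-SVP in the gas phase and a reaction energy for the fluoro member of -38.3 kcal/mol in electronic energy between the separate, relaxed molecules of the two sides at ωB97M-V/def2-TZVP//B3LYP-D3(BJ)/def2-SVP in the gas phase.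

Does the reaction energy go along with the barrier here?

Among the four members, in every pair that differs in both, the lower barrier in electronic energy above the separated molecules at ωB97M-V/def2-TZVP//B3LYP-D3(BJ)/def2-SVP in the gas phase goes with the lower reaction energy between the separate, relaxed molecules of the two sides; in two further pairs the barrier differs though the reaction energy does not.

Now the optimised transition states, and the forming bond C6-C1 in them. In rising order of the length of C6-C1 at the transition state: the fluoro member, 2.09 Å; the chloro member, 2.13 Å, and the bromo member, 2.14 Å, about the same; the acetyl member, 2.21 Å.

Does the C6-C1 distance go along with the barrier?

Among the four members, in every pair that differs in both, the lower barrier in electronic energy above the separated molecules at ωB97M-V/def2-TZVP//B3LYP-D3(BJ)/def2-SVP in the gas phase goes with the longer C6-C1 distance at the transition state.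

The other forming bond is O5-C2. In rising order of the length of O5-C2 at the transition state: the acetyl member, 2.08 Å; the bromo member, 2.15 Å, and the chloro member, 2.16 Å, about the same; the fluoro member, 2.20 Å.

Does the O5-C2 distance go along with the barrier?

Among the four members, in every pair that differs in both, the lower barrier in electronic energy above the separated molecules at ωB97M-V/def2-TZVP//B3LYP-D3(BJ)/def2-SVP in the gas phase goes with the shorter O5-C2 distance at the transition state.

Next come the bond orders, and bond orders are Wiberg bond orders in the IAO basis, at B3LYP-D3(BJ)/def2-SVP. For the three halogens, on average the two forming bonds stand at 33% of their change in bond order at the transition state of the bromo member, on average the two forming bonds stand at 33% of their change in bond order at the transition state of the chloro member, and on average the two forming bonds stand at 34% of their change in bond order at the transition state of the fluoro member. On average the two forming bonds stand at 32% of their change in bond order at the transition state of the acetyl member. The transition state is early in all four members.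

How evenly do the two bonds form in each member? In rising order of the synchronicity at the transition state: the fluoro member, 0.88; the acetyl member, 0.94, and the chloro member, 0.94, and the bromo member, 0.95, about the same. For the one member outside the halogen group, at the transition state of the acetyl member, O5-C2 and C6-C1 are about equally far along.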